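`[BH3-:4][NH3+:6].C1COC([C:7](C2CC2)=[O:3])O1>>[BH2:4][NH2:6].C1COC([C@@H:7](C2CC2)[OH:3])O1`

`[BH3-:4][NH3+:6].N#Cc1cccc([C:7](C2CC2)=[O:3])c1>>[BH2:4][NH2:6].N#Cc1cccc([C@@H:7](C2CC2)[OH:3])c1`

The pair shown is made of two reactions of a single class: from left to right as drawn, a transfer of two hydrogens from an amine borane to a carbonyl group each time.

Both reactions have the same amine borane, `[BH3-:4][NH3+:6]`, on the left-hand side and the same boron-nitrogen molecule, `[BH2:4][NH2:6]`, on the right-hand side, and in both C7 carries the same three-membered carbon ring. Beside the amine borane, the 1,3-dioxolan-2-yl member has the ketone `[O:3]=[C:7](C1CC1)C1OCCO1` on the left-hand side, and beside the boron-nitrogen molecule it has the alcohol `[OH:3][C@H:7](C1CC1)C1OCCO1` on the right-hand side. The 3-cyanophenyl member has the ketone `N#Cc1cccc([C:7](=[O:3])C2CC2)c1` and the alcohol `N#Cc1cccc([C@H:7]([OH:3])C2CC2)c1` in those places. In the amine borane, B4 carries H4 and a formal negative charge, while N6 carries H6 and a formal positive charge; on the right-hand side, neither B4 nor N6 carries a formal charge. Two bonds form in each reaction, H4-C7 and H6-O3, and two break, B4-H4 and H6-N6. C7-O3 drops to a single bond. The one group that changes is the remaining substituent on C7. In the 1,3-dioxolan-2-yl member it is a saturated five-membered ring holding two oxygen atoms, joined to C7 through the ring carbon between them. In the 3-cyanophenyl member it is a benzene ring joined to C7 through one ring carbon, with the cyano group two ring positions along from that carbon. On both sides of each reaction this group sits directly on C7, one of the atoms whose bonds change.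

Gas phase and electronic energy are common to the four reaction energies; two reaction energies within 1.0 kcal/mol of each other are too close to call; otherwise the more negative one is named as the lower; structures are not part of the comparison: reactants and products are those optimised at B3LYP-D3(BJ)/def2-SVP for both levels; for both members the reaction energy is taken between the separate, relaxed molecules of the two sides, right-hand side less left-hand side.

At M06-2X/def2-TZVP the 1,3-dioxolan-2-yl member shows a reaction energy of -25.2 kcal/mol, the 3-cyanophenyl member one of -19.5 kcal/mol; the two differ by 5.7 kcal/mol, with the 1,3-dioxolan-2-yl member the lower.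

At ωB97M-V/def2-TZVP, -22.8 kcal/mol is computed as the reaction energy of the 1,3-dioxolan-2-yl member, -17.7 kcal/mol as that of the 3-cyanophenyl member: the 1,3-dioxolan-2-yl member is lower in reaction energy by 5.1 kcal/mol.

Run the 3-cyanophenyl member's reaction forwards and the 1,3-dioxolan-2-yl member's backwards, on paper: the energy of that exchange is the 3-cyanophenyl member's reaction energy less the 1,3-dioxolan-2-yl member's.

Putting ωB97M-V/def2-TZVP in place of M06-2X/def2-TZVP shifts the 1,3-dioxolan-2-yl member's reaction energy by +2.4 kcal/mol and the 3-cyanophenyl member's by +1.8 kcal/mol; the difference between the two changes by 0.6 kcal/mol, from +5.7 kcal/mol to +5.1 kcal/mol.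

In this class, where 271 pairs of 249 reactions are counted, the median sizes are 2.3 kcal/mol for the shift of a reaction energy and 0.1 kcal/mol for the change of a difference; in eight pairs out of ten the change stays at 0.3 kcal/mol or less; 196 pairs can be ranked at M06-2X/def2-TZVP, and at ωB97M-V/def2-TZVP the ranking is unchanged in 191, reversed in none and lost, as too close, in 5; this pair was itself counted.

For a pair of the class that was not counted, take the difference as it stands at M06-2X/def2-TZVP and use that value at ωB97M-V/def2-TZVP: eight pairs out of ten stay within 0.3 kcal/mol; the lower member stays the lower in 191 of 196 pairs that can be ranked; for a single reaction energy the median shift is 2.3 kcal/mol, two times the difference's 0.1 kcal/mol or more; whether either level is right in itself, these counts do not say.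

The rule, applied to this pair, misses by 0.6 kcal/mol, outside the 0.3 kcal/mol allowed; the ranking is the same both times: the 1,3-dioxolan-2-yl member lies lower at M06-2X/def2-TZVP and at ωB97M-V/def2-TZVP.

How often such an estimate holds was counted on some computed cases of the class; for further cases it may hold less often.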